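`CC(C)[C:8]#[N+:9][O-:1].C[C:5](C)=[CH2:6]>>CC(C)[C:8]1=[N:9][O:1][C:5](C)(C)[CH2:6]1`

`CC(C)[C:8]#[N+:9][O-:1].C[C:5](F)=[CH2:6]>>CC(C)[C:8]1=[N:9][O:1][C@@:5](C)(F)[CH2:6]1`

The pair shown is made of two reactions of a single class: from left to right as drawn, a 1,3-dipolar cycloaddition of a nitrile oxide to an alkene each time.

In both members the left-hand side holds one nitrile oxide: an isopropyl group on C8, a triple bond C8-N9, and O1 on N9, with a positive formal charge on N9 and a negative one on O1. Beside it stands an alkene with a double bond C6-C5, in which C6 is a methylene end and C5 carries one methyl group in each member. The right-hand side of each reaction is one molecule, with a five-membered ring that runs C8, N9, O1, C5, C6 and back to C8. Two bonds are new there: C8-C6 forms between the nitrile carbon and the methylene end, and O1-C5 forms between the oxygen and the substituted alkene carbon. C6-C5 drops to a single bond, C8-N9 is drawn as a double bond on the right-hand side, and both formal charges are gone. No bond is lost outright. The one group that is changed is the other substituent on C5: a methyl group in the methyl member, a fluorine atom in the fluoro member. On the left-hand side it stands on an alkene carbon, on the right-hand side on the ring carbon bonded to O1 and C6. On both sides it sits directly on an atom whose bonds change.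

Neither kind of energy has structures of its own: structures and harmonic frequencies are those of B3LYP-D3(BJ)/def2-SVP; one definition serves both members: right-hand side less left-hand side, taken between the separate, relaxed molecules of the two sides; neither the level nor the medium changes: each number is a reaction energy at B3LYP-D3(BJ)/def2-SVP in the gas phase; a difference of 1.0 kcal/mol or less is too close to call; above that, the lower reaction energy is the more negative or less positive one; in the zero-point-corrected energy each molecule's electronic energy is raised by the zero-point energy of its harmonic vibrations.

Taken in electronic energy, the reaction energy is -45.0 kcal/mol in the methyl member's case and -50.4 kcal/mol in the fluoro member's, so that the fluoro member lies 5.4 kcal/mol lower.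

In the zero-point-corrected energy the reaction energy of the methyl member is -41.1 kcal/mol and that of the fluoro member -46.7 kcal/mol: a difference of 5.6 kcal/mol, and the fluoro member lies lower.

The difference, the fluoro member's reaction energy less the methyl member's, is itself a reaction energy: that of a formal exchange, the fluoro member's reaction run forwards and the methyl member's run backwards.

On going from electronic energy to the zero-point-corrected energy the reaction energy of the methyl member shifts by +3.9 kcal/mol, the one of the fluoro member by +3.7 kcal/mol; the difference reads -5.4 kcal/mol in electronic energy and -5.6 kcal/mol in the zero-point-corrected energy and so changes by 0.2 kcal/mol.

From 961 reactions of this class 865 pairs were formed and counted: by size, reaction energies shift by 3.8 kcal/mol in the median and differences change by 0.3 kcal/mol; eight in ten differences change by no more than 0.6 kcal/mol; ranking is possible in electronic energy for 624 pairs: in the zero-point-corrected energy the ranking comes out the same in 595, opposite in none, too close to call in 29; this pair is part of that count.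

Looking ahead to the next pair of this class, the difference in electronic energy is kept as the estimate in the zero-point-corrected energy, with 0.6 kcal/mol either way covering eight cases out of ten; the lower member stays the lower in 595 of 624 pairs that can be ranked; for a single reaction energy the median shift is 3.8 kcal/mol, two times the difference's 0.3 kcal/mol or more; agreement between the two settings is counted; the accuracy of the harmonic treatment is a separate matter.

This pair's own difference changes by 0.2 kcal/mol between the two settings, within the rule's 0.6 kcal/mol; and the fluoro member keeps the lower reaction energy from electronic energy to the zero-point-corrected energy.

How often such an estimate holds was counted on some computed cases of the class; for further cases it may hold less often.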